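Bonds to make and break in `C[C:3]([CH3:7])=[C:2](C)[N-:6][N+:1]#[C:5]c1cc(F)cc(F)c1>>C[C:3](=[CH2:7])/[C:2](C)=[N:6]\[N:1]=[CH:5]\c1cc(F)cc(F)c1`: H7-C5 forms and H7-C7 breaks. The step drawn here, read from left to right, is a [1,6] shift of hydrogen from a methyl group, cis to the dipole on the far carbon of the vinyl group, to the nitrile carbon of an N-vinyl nitrile imine, giving an azine. This shift is one of two rival steps of this nitrile imine, and this calculation does not show it to beat the other, ring closure to a 4H-pyrazole.

Reactant, atom by atom. C5 carries a phenyl ring with two fluorines, both meta to the ring carbon bound to C5. N1-C5 is drawn triple, with the formal plus charge on N1 and the formal minus charge on N6. N6 is bound to N1 and to C2. C2 carries a methyl group and is drawn double to C3. C3 carries two methyl groups, and one of them is C7, the carbon that holds H7. The chain linking the two carbons of the shift runs C7, C3, C2, N6, N1, C5: six atoms, with H7 on one end of it in the reactant and on the other end in the product.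

Now the product. H7 passes from C7 to C5, and C5 is then a carbon bearing one hydrogen, the aryl ring and N1. N1-C5 is drawn double there. The product carries no formal charges. C2-N6 rises to a double bond, and C3-C2 drops to a single bond. C7-C3 rises to a double bond, which makes C7 a methylene end on C3.

Each barrier stands above the reactant at its lowest located minimum; the geometries are those optimised in the gas phase, and a solvent model enters by single-point energies on them; one level serves throughout, B3LYP-D3(BJ)/def2-SVP, and the energies are electronic. This step's barrier is 23.1 kcal/mol in the gas phase and 22.7 kcal/mol in a conductor-like polarizable continuum model of acetonitrile; the shift with the change of medium is -0.4 kcal/mol. Among the steps counted for the class, 99 in all, the median of the shifts is -0.7 kcal/mol, and -1.1 kcal/mol to -0.3 kcal/mol is the span of eight in ten; this step, itself counted, lies within that span. Turning to a further step of this class, take 0.7 kcal/mol off the value in the gas phase, and the result estimates that step's barrier in the conductor-like model of acetonitrile; that estimate has a margin of 0.4 kcal/mol, the span's greatest distance from the median; the margin takes up the spread of the shift: how near a continuum model comes to a real solvent is another matter; the margin of this class is larger than half of its median shift (0.4 kcal/mol against 0.7 kcal/mol): in eight of ten counted steps the barrier shifts the same way, by -1.1 kcal/mol at one end and -0.3 kcal/mol at the other, so the class gives the direction and not the size. This step's barrier by the rule is 23.1 kcal/mol less 0.7 kcal/mol, which is 22.4 kcal/mol, while the conductor-like model of acetonitrile gives 22.7 kcal/mol, a distance of 0.3 kcal/mol, inside the margin; had nothing been taken off, 0.4 kcal/mol would lie between the two.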